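`O=S(=O)(c1ccccc1)[CH:8]=[N+:6]=[N-:3].[CH:7]#[CH:2]`

The ring to keep in view is the one the reacting atoms make at the saddle point: five atoms, C8, N6, N3, C2 and C7, in the step `O=S(=O)(c1ccccc1)[CH:8]=[N+:6]=[N-:3].[CH:7]#[CH:2]>>O=S(=O)(c1ccccc1)[C@H:8]1[N:6]=[N:3][CH:2]=[CH:7]1`. As drawn, from left to right, this step is a 1,3-dipolar cycloaddition of a diazo compound to an alkyne.

Start with the left side. One partner is a diazo compound whose carbon, C8, carries one hydrogen and a phenylsulfonyl group. A chain of three atoms runs C8, N6, N3, with the plus charge on N6 and the minus charge on N3. The other partner is plain acetylene, C7 and C2, joined by a triple bond. On the right both charges are gone, and the carbons and nitrogens of the chain and the acetylene sit in one five-membered ring. Two bonds form: C8-C7 and N3-C2. C8-N6 drops to a single bond. C7-C2, drawn as a triple bond on the left, is drawn as a double bond on the right. C8 keeps its hydrogen and its sulfonyl group, so the sulfur stays outside the ring.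

The drawings tell me which bonds change; they give me no height for the barrier. The saddle point and the minima on both sides were optimised at B3LYP-D3(BJ)/def2-SVP, and every other level here is a single point on those geometries. A barrier quoted in a paper is always a barrier at some level. What happens to this one when the level changes and the basis set stays? What happens when the basis set changes? What happens when both the functional and the basis set change? And what becomes of the reaction energy?

Unless something else is named, barriers are counted from the separated molecules and given in electronic energy, in the gas phase, at B3LYP-D3(BJ)/def2-SVP.

Begin with the level that keeps the basis set: set against B3LYP-D3(BJ)/def2-SVP, B3LYP/def2-SVP//B3LYP-D3(BJ)/def2-SVP raises the barrier, counted from the separated molecules, by 7.5 kcal/mol; both barriers are in electronic energy in the gas phase. Now the basis set is changed and the rest of the name stays: set against B3LYP-D3(BJ)/def2-SVP, B3LYP-D3(BJ)/6-31G(d)//B3LYP-D3(BJ)/def2-SVP lowers the barrier, counted from the separated molecules, by 1.6 kcal/mol; both barriers are in electronic energy in the gas phase. The last level carries another functional and another basis set: set against B3LYP-D3(BJ)/def2-SVP, M06-2X/def2-TZVP//B3LYP-D3(BJ)/def2-SVP raises the barrier, counted from the separated molecules, by 7.3 kcal/mol; both barriers are in electronic energy in the gas phase.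

Now the heights themselves. The geometry's own level stands at an 11.3 kcal/mol barrier above the separated molecules, in electronic energy at B3LYP-D3(BJ)/def2-SVP in the gas phase. Taken in the same order, the first of the other levels gives an 18.8 kcal/mol barrier above the separated molecules, in electronic energy at B3LYP/def2-SVP//B3LYP-D3(BJ)/def2-SVP in the gas phase. The second gives a 9.7 kcal/mol barrier above the separated molecules, in electronic energy at B3LYP-D3(BJ)/6-31G(d)//B3LYP-D3(BJ)/def2-SVP in the gas phase. The third gives an 18.6 kcal/mol barrier above the separated molecules, in electronic energy at M06-2X/def2-TZVP//B3LYP-D3(BJ)/def2-SVP in the gas phase.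

The other end of the path is the ring product, with its new bonds C8-C7 and N3-C2. For the geometry's own level the calculation has a reaction energy of -57.7 kcal/mol between the separate, relaxed molecules of the two sides, in electronic energy at B3LYP-D3(BJ)/def2-SVP in the gas phase. Next in the same order stands a reaction energy of -50.8 kcal/mol between the separate, relaxed molecules of the two sides, in electronic energy at B3LYP/def2-SVP//B3LYP-D3(BJ)/def2-SVP in the gas phase. After it comes a reaction energy of -61.7 kcal/mol between the separate, relaxed molecules of the two sides, in electronic energy at B3LYP-D3(BJ)/6-31G(d)//B3LYP-D3(BJ)/def2-SVP in the gas phase. The last of the four is a reaction energy of -52.3 kcal/mol between the separate, relaxed molecules of the two sides, in electronic energy at M06-2X/def2-TZVP//B3LYP-D3(BJ)/def2-SVP in the gas phase.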